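How far along its path does the saddle point of this step lie, and where does that place the step among the others of its class?

The answer starts at the reactant end of the path, before any bond has started to change. There the molecule is one open chain, `C=C/C=C/CCCC(=C)[N+](=O)[O-]`, and the reaction as drawn is `O=[N+]([O-])[C:1](CCC/[CH:6]=[CH:3]/[CH:8]=[CH2:2])=[CH2:4]>>O=[N+]([O-])[C@@:1]12CCC[C@@H:6]1[CH:3]=[CH:8][CH2:2][CH2:4]2`. The step drawn here, read from left to right, is an intramolecular Diels-Alder reaction.

At one end of the chain stands the diene, four carbons in a row: C6, C3, C8 and C2. Double bonds join C6 to C3 and C8 to C2, and a single bond joins C3 to C8. C2 is a terminal methylene carbon. C3 and C8 each carry one hydrogen and no other group. C6 carries one hydrogen and the tether. At the other end of the chain stands the dienophile, the double bond between C1 and C4. C4 is a terminal methylene carbon with no substituent. C1 carries no hydrogen; its two groups are the nitro group, bound through nitrogen, and the tether. That tether is a chain of three methylene groups running from C1 to C6, and it puts diene and dienophile in one molecule.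

Two bonds form in this step. C2-C4 forms between the two terminal methylene carbons. C6-C1 forms between the two carbons that carry the tether. No bond breaks; four bonds change order instead. C4-C1 drops to a single bond. C3-C6 drops to a single bond, and C2-C8 drops to a single bond as well. C3-C8 rises to a double bond.

The product is the fused bicycle `O=[N+]([O-])[C@:1]12[CH2:4][CH2:2][CH:8]=[CH:3][C@H:6]1CCC2`. The new bond C6-C1 closes a five-membered ring made of C1, the three methylene groups of the tether and C6. The new bond C2-C4 closes a six-membered ring made of C1, C6, C3, C8, C2 and C4. The two rings share C6-C1. In the six-membered ring, the one double bond lies between C3 and C8, and C2 and C4 are ring methylene groups. The nitro group stays on C1, now a ring-fusion carbon, and the neighbouring ring-fusion carbon C6 carries one hydrogen. Both C1 and C6 are drawn as stereocentres.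

At B3LYP-D3(BJ)/def2-SVP in the gas phase: electronic energies, counted from the minimum at the reactant end of the path; a bond's progress is the share made of its change in Wiberg bond order between the path's two ends. The step has a barrier of 14.0 kcal/mol and a reaction energy of -38.6 kcal/mol. At the saddle point C2-C4 measures 2.09 Å (bond order 0.45) and C6-C1 measures 2.48 Å (bond order 0.21). On the mean the two forming bonds have come 33% of their way at the saddle point; the 166 steps of its class computed alike show a median of 35%, eight of ten between 33% and 38%: this step lies at the lower edge of that span, within a point of its end. Halved at the median of their reaction energies, -36.3 kcal/mol, these steps show a median of 34% at the saddle points of the more downhill half and of 37% in the other half: in this class the bonds have come less far at the saddle points of the more downhill steps; this step is of the more downhill half. Beside two other classes computed alike, from the most downhill on, each with its median reaction energy and the median of how far the bonds have come at its saddle points: this step's own class, 166 steps: -36.3 kcal/mol, 35%; 120 steps of the kind a propargyl Claisen-type [3,3]-sigmatropic rearrangement to an allene: -24.9 kcal/mol, 38%; 73 steps of the kind a 1,5-shift of an acyl group between the two oxygens of an enol ester of a 1,3-dicarbonyl compound: +0.3 kcal/mol, 50%. Eight of ten or more of the steps of this step's class keep within 3 points of its median; allow for as much on a next step of the class; less far the more downhill that next step is.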